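What was the forecaster's first thought on seeing `Br[c:4]1[cH:2][cH:8]o[cH:6]1.O=C1C=C(Cl)C(=O)[CH:3]=[CH:5]1>>O=C1C=C(Cl)C(=O)[C@H:3]2[C@@H:6]3O[C@@H:8]([CH:2]=[C:4]3Br)[C@@H:5]12`? It thought the ring on the left would be a poor diene because its ring stabilization would have to be given up on the way to the transition state.

As drawn, from left to right, this step is a Diels-Alder reaction. Partner A is `Br[c:4]1[cH:2][cH:8]o[cH:6]1`, which bears C2, C4, C6 and C8, and partner B is `O=C1[CH:5]=[CH:3]C(=O)C(Cl)=C1`, which bears C3 and C5.

Before you follow that line of thought any further, read the drawing with me. In partner A the oxygen links C6 and C8, C2 links C8 to C4, and the bromine sits on C4, right beside C6. In partner B the double bond C5-C3 stands between two carbonyl groups, and the chlorine sits on the other carbon-carbon double bond of that six-membered ring. Which bonds have to change? Two bonds form, C8-C5 and C6-C3, and the oxygen ends up as a bridge between C6 and C8. In the same step C8-C2 drops to a single bond, C4-C6 drops to a single bond, C5-C3 drops to a single bond, and C2-C4 rises to a double bond.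

What did the forecaster make of partner B? It reasoned that the two carbonyl groups would make it a strong electron-poor partner. It thought the chlorine would withdraw further and would bring the barrier down somewhat.

And the bromine? The forecaster reasoned that it would pull electron density from C6 by induction. It concluded that C6 should be the less nucleophilic end of the diene, but that is probably mistaken, since donation from the bromine's lone pair tends to make C6 the more nucleophilic end. The forecaster judged the two ends of the double bond in partner B to be nearly equivalent. It expected C6-C3 to trail C8-C5 at the transition state, with C8-C5 the shorter of the two.

Where on the path should the saddle point lie? The forecaster reasoned that the lost ring stabilization would leave the overall step only weakly downhill. It concluded that the transition state should sit near the middle of the path. From the poor diene and the strong partner the forecaster inferred a figure for the barrier.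

Now you turn to the calculation. Before any energy enters, fix the convention: unless something else is named, an energy here is an electronic energy at ωB97M-V/def2-TZVP on geometries from B3LYP-D3(BJ)/def2-SVP in the gas phase and a barrier is counted from the separated molecules. The saddle point carries a single imaginary frequency of 517i cm-1. How long are the two forming bonds there? The optimised structure has C8-C5 at 2.06 Å at the transition state. The forecast of 2.18 Å for C8-C5 is 0.12 Å longer than the calculated value and counts as a hit. The other forming bond comes in with C6-C3 at 2.09 Å. The forecast of 2.32 Å for C6-C3 is 0.23 Å longer than the calculated value. What do these distances become? The path ends with C8-C5 at 1.59 Å at the product end of the path and C6-C3 at 1.58 Å.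

Which orbitals meet across the space between the two molecules? Partner A brings the HOMO of partner A at -6.5 eV at B3LYP-D3(BJ)/def2-SVP and the LUMO of partner A at -0.2 eV at B3LYP-D3(BJ)/def2-SVP. Partner B brings the HOMO of partner B at -7.7 eV at B3LYP-D3(BJ)/def2-SVP and the LUMO of partner B at -3.9 eV at B3LYP-D3(BJ)/def2-SVP. The gap from the HOMO of partner B to the LUMO of partner A at B3LYP-D3(BJ)/def2-SVP, 7.6 eV, is larger than the gap from the HOMO of partner A to the LUMO of partner B at B3LYP-D3(BJ)/def2-SVP, 2.6 eV.

Now for the charges, and for those you need the scheme: charges are IAO charges and bond orders are Wiberg bond orders in the IAO basis, at B3LYP-D3(BJ)/def2-SVP. Partner A has given up 0.20 e of charge at the transition state, and partner B has taken up 0.20 e of charge at the transition state. Look next at the two carbons of partner B that take the new bonds. Here stand -0.15 e on C5 at the reactant end of the path and -0.20 e on C5 at the transition state. Beside them stand -0.16 e on C3 at the reactant end of the path and -0.20 e on C3 at the transition state.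

How far has each forming bond come at the saddle point? The structure there has a bond order of 0.47 for C8-C5 and a bond order of 0.45 for C6-C3. Around the ring stand a bond order of 1.23 for C8-C2, a bond order of 1.22 for C4-C6 and a bond order of 1.31 for C5-C3. Beside them comes a bond order of 1.56 for C2-C4. The two forming bonds have made 49% of their change in bond order on average. The blind forecast that the transition state would be central holds: the saddle point is central. At the transition state, C8-C5 and C6-C3 are about equally far along, and the path has a single stage.

What remains is the energy. The step as a whole comes with a reaction energy of -14.6 kcal/mol between the separate, relaxed molecules of the two sides, in electronic energy at ωB97M-V/def2-TZVP//B3LYP-D3(BJ)/def2-SVP in the gas phase. And the climb to the saddle point? The calculation gives a barrier of 12.9 kcal/mol above the separated molecules, in electronic energy at ωB97M-V/def2-TZVP//B3LYP-D3(BJ)/def2-SVP in the gas phase. The blind forecast of 16.0 kcal/mol for the barrier in electronic energy above the separated molecules at ωB97M-V/def2-TZVP//B3LYP-D3(BJ)/def2-SVP in the gas phase lies 3.1 kcal/mol over the calculated value.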